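Bonds to make and break, read off `COC(OC)c1cc[c:5](-[c:7]2[n:6][o:8][c:2](=O)[o:3]2)cn1>>COC(OC)c1cc[c:5]([N:6]=[C:7]=[O:3])cn1.O=[C:2]=[O:8]`: C5-N6 forms, while C5-C7, N6-O8 and C2-O3 break. As drawn, from left to right, this step is a loss of carbon dioxide from a dioxazolone to an isocyanate (the Lossen type).

The reactant, `COC(OC)c1cc[c:5](-[c:7]2[n:6][o:8][c:2](=O)[o:3]2)cn1`, is a pyridine with two substituents. The ring carbon next to the ring nitrogen carries a dimethoxymethyl group. C5, across the pyridine from that carbon, carries the dioxazolone through C5-C7. Neither the dimethoxymethyl group nor the pyridine ring nitrogen is touched in this step.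

The dioxazolone is a five-membered ring of C7, N6, O8, C2 and O3. Going round it, C7 is double-bonded to N6, N6 is singly bonded to O8, O8 is singly bonded to C2, C2 is singly bonded to O3, and O3 closes the ring with a single bond to C7. C2 also bears a carbonyl oxygen outside the ring, which has no label and keeps its double bond to C2. In the reactant, C7 is bonded to C5, N6 and O3, while N6 has only C7 and O8 as partners.

Cutting N6-O8 and C2-O3 splits the ring into two fragments: one of N6, C7 and O3, the other of O8, C2 and the carbonyl oxygen. C5 gives up C7 and takes N6 as its partner, within the same fragment. C7-O3 rises to a double bond, and O8-C2 rises to a double bond as well.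

New in `COC(OC)c1cc[c:5]([N:6]=[C:7]=[O:3])cn1` is the isocyanate group on C5, attached through N6, with C7 double-bonded to both N6 and O3. The other product, `O=[C:2]=[O:8]`, is carbon dioxide, with C2 double-bonded to O8 and to the unlabelled oxygen.

Barriers from the reactant at its lowest located minimum, in electronic energy, in the gas phase, on geometries optimised at B3LYP-D3(BJ)/def2-SVP. From B3LYP-D3(BJ)/def2-SVP to ωB97M-V/def2-TZVP this step's barrier goes from 41.8 kcal/mol to 44.2 kcal/mol: by +2.4 kcal/mol. For that change the class's median is +3.4 kcal/mol over 132 steps computed alike; eight of ten lie between +2.7 kcal/mol and +4.7 kcal/mol; this step lies under the lower end of that span. Add the class's median to a barrier at B3LYP-D3(BJ)/def2-SVP: in eight of ten or more of these steps the sum lay within 1.3 kcal/mol of the barrier at ωB97M-V/def2-TZVP; on a next step of the class allow for as much. Tried on this step: 45.2 kcal/mol expected, 44.2 kcal/mol found at ωB97M-V/def2-TZVP: off by 1.0 kcal/mol, inside the allowance.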